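Methyl, amino and methylene groups sit on or next to the reacting atoms of `C=[C:8]=[C:5](C)/[N:3]=[CH:4]/N>>C=[C:8]1[C:5](C)=[N:3][CH:4]1N`. The bonds that change in this step: a carbon-carbon bond forms, a carbon-nitrogen single bond becomes a double bond, a carbon-carbon double bond becomes a single bond and a carbon-nitrogen double bond becomes a single bond; the members of its class, steps that start from one molecule, drawn from a public data set and recomputed here, share this pattern. For the class it counts which bonds change and which of them share an atom, nothing else in the molecule; no member has more than 10 non-hydrogen atoms.

What is the reactant? It is an open chain: an allene unit joined through N3 to an amidine unit. C8 is the central carbon of the allene, with one double bond to the methylene end and one to C5, and it bears no hydrogen. C5 carries the methyl group and a single bond to N3. C4 bears one hydrogen and the amino group, and its double bond runs to N3, which bears no hydrogen.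

Which atoms meet? C4 and C8 stand at the two ends of the chain C4, N3, C5, C8, and they share no bond in the reactant. The new bond C4-C8 forms between them. C5-C8 drops to a single bond, C5-N3 rises to a double bond and C4-N3 drops to a single bond.

What is new in the product? It has a four-membered ring of C4, N3, C5 and C8, with the methylene end attached to C8 by a double bond outside the ring. C4 now bears four single bonds: to hydrogen, the amino group, N3 and C8.

The geometries come from B3LYP-D3(BJ)/def2-SVP; the barriers, electronic energies in the gas phase, count from the minimum at the reactant end of the path. 30.5 kcal/mol at M06-2X/def2-TZVP, 28.4 kcal/mol at ωB97M-V/def2-TZVP: this step's barrier moves by -2.1 kcal/mol between the two. Eight of ten of the 289 steps of its class computed alike show a move between -2.8 kcal/mol and -1.5 kcal/mol, with a median of -2.1 kcal/mol: this step lies inside that span. For a next step of this class computed alike, add the class's median to its barrier at M06-2X/def2-TZVP and allow 0.7 kcal/mol either way for the barrier at ωB97M-V/def2-TZVP: of the steps counted, eight of ten or more bear that out. Left as it stands, this step's 30.5 kcal/mol at M06-2X/def2-TZVP lies 2.1 kcal/mol from its barrier at ωB97M-V/def2-TZVP; adding the median gives 28.4 kcal/mol and leaves 0.0 kcal/mol: within the allowance. The 289 steps counted include this step.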